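As drawn, the reaction is `[cH:8]1[cH:1][n:4][n:11][cH:3][n:2]1.CC(=O)O[CH:9]=[CH2:6]>>CC(=O)O[C@@H:9]1[C@@H:3]2[N:11]=[N:4][C@@H:1]([CH:8]=[N:2]2)[CH2:6]1`. In the ring `[cH:8]1[cH:1][n:4][n:11][cH:3][n:2]1`, C1 lies between C8 and N4, and C3 lies between N11 and N2. The partner `[CH2:6]=[CH:9]OC(C)=O` carries an acetoxy group on C9, while C6 is a plain methylene end. The other member uses `[CH2:6]=[CH2:9]`, with hydrogen in that place on C9. Two bonds form, C1-C6 and C3-C9. In the ring N4-N11 rises to a double bond and C8-N2 rises to a double bond, while in the alkene C6-C9 drops to a single bond. The one change thus sits directly on a reacting atom.

What does that do to the barrier? The drawing alone gives no energy. The forecaster reasoned that the ring nitrogens would make the ring electron-poor and that the alkene's donation would govern the barrier. It reasoned that the hydrogen member would offer no such donor. The forecaster expected the oxygen on C9 to lift the alkene's filled orbital and so to strengthen the interaction. The forecaster thought the acetyl part would drain some of this donation. The forecaster expected the acetoxy member to have the lower barrier and guessed a definite size for the gap.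

Any number needs its footing: barriers are counted from the separated molecules; unless something else is named they are given in electronic energy, in the gas phase, at ωB97M-V/def2-TZVP//B3LYP-D3(BJ)/def2-SVP. The blind forecast that the acetoxy member would have the lower barrier does not hold: the barrier in electronic energy above the separated molecules at ωB97M-V/def2-TZVP//B3LYP-D3(BJ)/def2-SVP in the gas phase for the hydrogen member, 18.3 kcal/mol, is lower than that for the acetoxy member, 21.0 kcal/mol. As for the size of the gap, the blind forecast of 3.0 kcal/mol for the gap by which the acetoxy member would lie below the other, both barriers taken in electronic energy above the separated molecules at ωB97M-V/def2-TZVP//B3LYP-D3(BJ)/def2-SVP in the gas phase, came out 5.7 kcal/mol too large. Set side by side, the barrier in electronic energy above the separated molecules at ωB97M-V/def2-TZVP//B3LYP-D3(BJ)/def2-SVP in the gas phase of the acetoxy member lies 2.7 kcal/mol above that of the hydrogen member. A second pair of barriers is on hand: the barrier in electronic energy above the separated molecules at B3LYP-D3(BJ)/def2-SVP in the gas phase for the acetoxy member, 17.1 kcal/mol, is higher than that for the hydrogen member, 14.9 kcal/mol.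

What has to be known now is how each saddle point looks. One definition comes in here: by bond order is meant the Wiberg bond order in the IAO basis, by charge the IAO charge, at B3LYP-D3(BJ)/def2-SVP. The group stands on C9. The bond to ask about next is C3-C9. C3-C9 at the transition state of the acetoxy member, 2.20 Å, is longer than that bond at the transition state of the hydrogen member, 2.13 Å. And the bond at the other end of the alkene? C1-C6 at the transition state of the acetoxy member, 2.04 Å, is shorter than that bond at the transition state of the hydrogen member, 2.16 Å.

How evenly do the two bonds form within each member? C3-C9 at the transition state of the acetoxy member, 2.20 Å, is longer than C1-C6, 2.04 Å. For the other member, at the transition state of the hydrogen member, C3-C9 and C1-C6 are about equally far along. Where does each saddle point stand on its path as a whole? The transition state is central in both members.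

What charge sits on the atom that bears the group? The charge on C9 at the transition state of the hydrogen member, -0.27 e, is more negative than that at the transition state of the acetoxy member, 0.06 e. And on the ring carbon that bonds to it? The charge on C3 at the transition state of the acetoxy member, 0.05 e, is more negative than that at the transition state of the hydrogen member, 0.08 e. The remaining ring carbon completes the check: the charge on C1 at the transition state of the hydrogen member, -0.06 e, and that at the transition state of the acetoxy member, -0.05 e, are about the same.

Where does the step end? The reaction energy in electronic energy between the separate, relaxed molecules of the two sides at ωB97M-V/def2-TZVP//B3LYP-D3(BJ)/def2-SVP in the gas phase for the acetoxy member, -18.9 kcal/mol, is higher than that for the hydrogen member, -21.1 kcal/mol.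

Does the barrier go along with the C1-C6 distance at the transition state?

In this pair the lower barrier in electronic energy above the separated molecules at ωB97M-V/def2-TZVP//B3LYP-D3(BJ)/def2-SVP in the gas phase goes with the longer C1-C6 distance at the transition state.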